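Start with what sits around the reacting atoms in `[H]/[N:5]=[C:8](/N)[C:7](=O)[NH:2]N`. C8 carries an imine nitrogen, N5, which bears one hydrogen, and also an amino group. Next to C8 stands the carbonyl carbon C7, and C7 is bonded to N2, the inner nitrogen of a hydrazide whose outer end is another amino group. The product `N[C:8]([NH:5][NH:2]N)=[C:7]=O` has a chain of three nitrogens on C8 and a ketene unit at C7.

To get from one drawing to the other, N2 has to move over from carbon to nitrogen. N2-C7 breaks. N2-N5 forms. C7-C8 rises to a double bond, and C8-N5 drops to a single bond. The hydrogens on N2 and N5 stay where they are. At the saddle point the four reacting atoms N2, C7, C8 and N5 form a ring of four atoms.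

The saddle point and the minima on both sides of it were optimised at B3LYP-D3(BJ)/def2-SVP, and the two other levels were applied as single points on those geometries. How high is the climb for this shift of N2? How much does the number move when the level is changed, and in which direction?

A word on bookkeeping comes before any energy: barriers are counted from the minimum at the reactant end of the path; unless something else is named they are given in electronic energy, in the gas phase, at B3LYP-D3(BJ)/def2-SVP.

The shifts come ahead of the barriers. Set against B3LYP-D3(BJ)/def2-SVP, M06-2X/def2-TZVP//B3LYP-D3(BJ)/def2-SVP raises the barrier, counted from the minimum at the reactant end of the path, by 5.1 kcal/mol, both in electronic energy in the gas phase. For the third level, set against B3LYP-D3(BJ)/def2-SVP, ωB97M-V/def2-TZVP//B3LYP-D3(BJ)/def2-SVP raises the barrier, counted from the minimum at the reactant end of the path, by 3.9 kcal/mol, both in electronic energy in the gas phase.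

Now the barriers themselves, in the same order of levels. The calculation gives the following for the migration of N2: on the geometries optimised at B3LYP-D3(BJ)/def2-SVP, the saddle point's and those of the minima on both sides, the barrier in electronic energy above the minimum at the reactant end of the path in the gas phase comes to 89.1 kcal/mol at B3LYP-D3(BJ)/def2-SVP, 94.2 kcal/mol at M06-2X/def2-TZVP and 93.0 kcal/mol at ωB97M-V/def2-TZVP.

That leaves the question of where the ketene product lies against the hydrazide. The calculation gives a reaction energy in electronic energy between the minima at the two ends of the path at B3LYP-D3(BJ)/def2-SVP in the gas phase that comes to 62.8 kcal/mol. Next comes a reaction energy in electronic energy between the minima at the two ends of the path at M06-2X/def2-TZVP//B3LYP-D3(BJ)/def2-SVP in the gas phase that comes to 61.6 kcal/mol. The third level gives a reaction energy in electronic energy between the minima at the two ends of the path at ωB97M-V/def2-TZVP//B3LYP-D3(BJ)/def2-SVP in the gas phase that comes to 62.2 kcal/mol.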